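I start with what is drawn. The diene is `C/[CH:3]=[CH:2]/[CH:7]=[CH2:5]`. It carries a methyl group on C3, and its other end, C5, is a plain methylene. The partner is `O=C1OC(=O)[CH:1]=[CH:9]1`, a five-membered ring. In it C1 and C9 share a double bond, and each of them has a carbonyl group next to it, the two carbonyls bridged by one oxygen.

Which bonds must change? I go through them one at a time. C5-C9 forms. C3-C1 forms. C7-C2 rises to a double bond. C5-C7 drops to a single bond. C2-C3 drops to a single bond. C9-C1 drops to a single bond. The reacting atoms form a ring of six atoms at the transition state. I write the whole step once: `C/[CH:3]=[CH:2]/[CH:7]=[CH2:5].O=C1OC(=O)[CH:1]=[CH:9]1>>C[C@H:3]1[CH:2]=[CH:7][CH2:5][C@@H:9]2C(=O)OC(=O)[C@H:1]12`.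

Where is the fork? Both paths change the same six bonds. They go by the names exo and endo. The exo path ends in `C[C@H]1C=CC[C@@H]2C(=O)OC(=O)[C@@H]21`. The endo path ends in `C[C@@H]1C=CC[C@@H]2C(=O)OC(=O)[C@H]12`. The two products differ in the configuration at the methyl-bearing carbon relative to the ring fusion.

Before I take any number I note what one would expect from the structures alone. The forecaster reasoned that the anhydride carbonyls could interact with the diene framework in the endo arrangement, and that this stabilising contact would be missing in the exo arrangement. It reasoned that the methyl group on C3 would press toward the anhydride on the endo path, and that this penalty would trim the endo advantage without erasing it. The forecaster expected that the endo path would have the lower barrier.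

I fix the convention for what comes next: energies are given in electronic energy at ωB97M-V/def2-TZVP//B3LYP-D3(BJ)/def2-SVP in the gas phase, unless something else is named, and a barrier is counted from the separated molecules. On the ranking of the two barriers, the blind forecast that the endo path would have the lower barrier holds: the barrier in electronic energy above the separated molecules at ωB97M-V/def2-TZVP//B3LYP-D3(BJ)/def2-SVP in the gas phase on the exo path, 13.1 kcal/mol, is higher than that on the endo path, 11.1 kcal/mol. The blind forecast of 1.8 kcal/mol for the gap by which the endo path would lie below the other, both barriers taken in electronic energy above the separated molecules at ωB97M-V/def2-TZVP//B3LYP-D3(BJ)/def2-SVP in the gas phase, came out 0.2 kcal/mol too small, which counts as a hit.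

Now I follow each path to its saddle point. I take the exo geometry and look at the two new bonds: C5-C9 at the exo transition state, 2.18 Å, is shorter than C3-C1, 2.35 Å. I turn to the endo geometry, and there C3-C1 at the endo transition state, 2.33 Å, is longer than C5-C9, 2.18 Å. Before I speak of how far the bonds have come I need a definition: by bond order is meant the Wiberg bond order in the IAO basis, at B3LYP-D3(BJ)/def2-SVP. Side by side, the two paths are about the same in the C5-C9 distance, the C3-C1 distance, the mean share of their change in bond order that the two forming bonds have made and the synchronicity, all at the transition state. On position along the path, the transition state is early in both paths.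

What about the product side? In the calculation the reaction energy in electronic energy between the separate, relaxed molecules of the two sides at ωB97M-V/def2-TZVP//B3LYP-D3(BJ)/def2-SVP in the gas phase on the exo path, -45.3 kcal/mol, and that on the endo path, -45.3 kcal/mol, are about the same.

I also check the barriers at the level of the geometries themselves, where the barrier in electronic energy above the separated molecules at B3LYP-D3(BJ)/def2-SVP in the gas phase on the exo path, 5.8 kcal/mol, is higher than that on the endo path, 4.1 kcal/mol.

Back to the common zero and the gap between the two saddle points: the barrier in electronic energy above the separated molecules at ωB97M-V/def2-TZVP//B3LYP-D3(BJ)/def2-SVP in the gas phase of the endo path lies 2.0 kcal/mol below that of the exo path. I commit to the computed verdict: the endo path is favoured over the exo path, of the paths computed.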